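Start with what sits at the reacting atoms of `CC[S:4][O:1][CH2:9][C:2]#[C:7]c1ccc(C#N)cc1`. Sulfur S4 carries an ethyl group and is singly bonded to O1. O1 is tied to C9, a methylene carbon with two hydrogens. C9 sits on C2, one end of an alkyne, and the other end of that alkyne, C7, carries a phenyl ring with a cyano group para to it. The product is `CC[S@:4](=[O:1])[C:7](c1ccc(C#N)cc1)=[C:2]=[CH2:9]`.

The step drawn here, read from left to right, is a [2,3]-sigmatropic rearrangement of a propargylic sulfenate to an allenyl sulfoxide.

Across the arrow, C7-S4 forms, joining sulfur to the aryl-bearing alkyne carbon, and C9-O1 breaks, cutting the oxygen loose from the methylene carbon. At the saddle point the reacting atoms form a ring of five atoms. In the product, O1-S4 rises to a double bond, and S4 is a sulfoxide sulfur bearing the ethyl group, O1 and C7, drawn as a stereocentre. C2-C9 rises to a double bond. C7-C2, a triple bond in the reactant, is a double bond in the product. C2 is now the middle carbon of an allene, with C9 as its methylene end and C7 as the end that bears sulfur and the aryl ring.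

On geometries from B3LYP-D3(BJ)/def2-SVP throughout: electronic energies in the gas phase, with barriers from the reactant at its lowest located minimum. The barrier of this step: 24.1 kcal/mol at B3LYP/def2-SVP; 19.9 kcal/mol at B3LYP-D3(BJ)/def2-SVP; the move, -4.2 kcal/mol. Computed alike, 138 steps of its class show a median move of -2.6 kcal/mol; the middle eight tenths reach from -3.9 kcal/mol to -0.5 kcal/mol: this step lies under the lower end of that span. For a next step computed alike expect the barrier at B3LYP-D3(BJ)/def2-SVP within 2.1 kcal/mol of its barrier at B3LYP/def2-SVP plus the class's median: in eight of ten cases or more a counted step stayed within the allowance. Left as they are, this step's two barriers are 4.2 kcal/mol apart; the sum with the median, 21.5 kcal/mol, is 1.6 kcal/mol off, within the allowance; the allowance is the greater distance from the median to an end of the span, so a step past the end nearer the median may still lie within it. This step does not belong to the 138 steps counted.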